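In this series of ring closures, which quantity changes from member to member along with the barrier?

All six members add one and the same three-nitrogen partner, `C/N=[N+](\C)[N-]C(=O)C(F)F`, to a terminal alkyne. The methoxy member stands for them as drawn: `C/[N:3]=[N+:1](\C)[N-:8]C(=O)C(F)F.CO[C:4]#[CH:2]>>CO[C:4]1=[CH:2][N:3](C)[N:1](C)[N:8]1C(=O)C(F)F`. Read along the partner, N3 is double-bonded to the positively charged N1, and N1 carries the negatively charged N8, which bears the carbonyl group. In the alkyne, C2 bears hydrogen and C4 bears the group that varies. Two bonds form, N3-C2 and N8-C4, and N3-N1 drops to a single bond. The triple bond of the alkyne is drawn double in the product, where N3, N1, N8, C4 and C2 make up a five-membered ring.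

What differs sits directly on a reacting atom: the group on C4, the carbon that takes up N8. The partner and the hydrogen on C2 stay the same throughout. By the atom bound to C4, the members fall into three pairs. The methoxy and methylthio groups reach C4 through oxygen and sulfur, the latter in `C#CSC`. The chloro and bromo members place a halogen atom on it, as in `C#CCl`. The methyl and difluoromethyl groups attach through carbon, as in `C#CC(F)F`.

How high are the barriers? Barriers are counted from the separated molecules; unless something else is named they are given in electronic energy, in the gas phase, at ωB97M-V/def2-TZVP//B3LYP-D3(BJ)/def2-SVP. Take the methoxy and chloro members: the barrier in electronic energy above the separated molecules at ωB97M-V/def2-TZVP//B3LYP-D3(BJ)/def2-SVP in the gas phase for the methoxy member, 11.6 kcal/mol, is lower than that for the chloro member, 13.6 kcal/mol. For the methylthio and methyl members, the barrier in electronic energy above the separated molecules at ωB97M-V/def2-TZVP//B3LYP-D3(BJ)/def2-SVP in the gas phase for the methylthio member, 11.3 kcal/mol, is lower than that for the methyl member, 12.6 kcal/mol. The bromo and difluoromethyl members complete the six: the barrier in electronic energy above the separated molecules at ωB97M-V/def2-TZVP//B3LYP-D3(BJ)/def2-SVP in the gas phase for the bromo member, 13.2 kcal/mol, is higher than that for the difluoromethyl member, 8.0 kcal/mol. The six barriers span a range of 5.6 kcal/mol between the lowest and the highest value of the barrier in electronic energy above the separated molecules at ωB97M-V/def2-TZVP//B3LYP-D3(BJ)/def2-SVP in the gas phase in the series.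

Now the reaction energies. In the calculation, in rising order of the reaction energy in electronic energy between the separate, relaxed molecules of the two sides at ωB97M-V/def2-TZVP//B3LYP-D3(BJ)/def2-SVP in the gas phase: the methoxy member, -68.1 kcal/mol; the difluoromethyl member, -66.7 kcal/mol; the chloro member, -63.7 kcal/mol, and the bromo member, -63.5 kcal/mol, about the same; the methyl member, -62.0 kcal/mol, and the methylthio member, -61.1 kcal/mol, about the same. Does the reaction energy go along with the barrier here?

Among the six members, in six of the nine pairs that differ in both, the lower barrier in electronic energy above the separated molecules at ωB97M-V/def2-TZVP//B3LYP-D3(BJ)/def2-SVP in the gas phase goes with the lower reaction energy between the separate, relaxed molecules of the two sides, in the other three with the higher: the two do not go one way together; in one further pair the barrier differs though the reaction energy does not.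

The charge on C4 comes next. The charges are IAO charges and the bond orders are of Wiberg's kind, in the IAO basis, at B3LYP-D3(BJ)/def2-SVP. For the six alkynes, in rising order of the charge on C4 at the reactant end of the path: the methylthio member, -0.20 e; the bromo member, -0.16 e; the chloro member, -0.09 e; the difluoromethyl member, -0.06 e; the methyl member, 0.01 e; the methoxy member, 0.16 e. Across the series the barrier in electronic energy above the separated molecules at ωB97M-V/def2-TZVP//B3LYP-D3(BJ)/def2-SVP in the gas phase shows no usable straight-line relation with the charge on C4 at the reactant end of the path.

How evenly do the two new bonds change? Computed for the six, in rising order of the synchronicity at the transition state: the methylthio member, 0.68; the methoxy member, 0.76; the methyl member, 0.85, and the difluoromethyl member, 0.88, and the bromo member, 0.90, and the chloro member, 0.90, about the same. The transition state is early in all six members.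

Now the N8-C4 distance. In the optimised structures, in rising order of the length of N8-C4 at the transition state: the difluoromethyl member, 2.22 Å; the chloro member, 2.26 Å, and the bromo member, 2.27 Å, and the methyl member, 2.28 Å, about the same; the methoxy member, 2.42 Å; the methylthio member, 2.50 Å. Does this distance go along with the barrier here?

Among the six members, in five of the ten pairs that differ in both, the lower barrier in electronic energy above the separated molecules at ωB97M-V/def2-TZVP//B3LYP-D3(BJ)/def2-SVP in the gas phase goes with the shorter N8-C4 distance at the transition state, in the other five with the longer: the two do not go one way together.

Now the N3-C2 distance, member by member. The optimised structures place an N3-C2 distance of 1.98 Å at the transition state of the methylthio member, an N3-C2 distance of 2.05 Å at the transition state of the methoxy member and an N3-C2 distance of 2.05 Å at the transition state of the methyl member. The other three have an N3-C2 distance of 2.08 Å at the transition state of the difluoromethyl member, an N3-C2 distance of 2.10 Å at the transition state of the bromo member and an N3-C2 distance of 2.11 Å at the transition state of the chloro member. Does the N3-C2 distance go along with the barrier here?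

Among the six members, in five of the six pairs that differ in both, the lower barrier in electronic energy above the separated molecules at ωB97M-V/def2-TZVP//B3LYP-D3(BJ)/def2-SVP in the gas phase goes with the shorter N3-C2 distance at the transition state, in the other one with the longer; in four further pairs the barrier differs though that distance does not.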